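Start with me at the reactant end of the path, before any bond has started to change. The whole step, with labels on the reacting atoms, runs `O=[N+]([O-])c1cc[c:1]([N+:7]#[C-:3])cc1>>O=[N+]([O-])c1cc[c:1]([C:3]#[N:7])cc1`. The step drawn here, read from left to right, is a rearrangement of an isocyanide to a nitrile.

What do you have on the left? A benzene ring with two groups on it, standing opposite each other across the ring. One of them is a nitro group. The other is the isocyano group, and it hangs on the ring through C1, a ring carbon bonded to N7. Look at the formal charges as drawn: N7 carries a plus, C3 carries a minus, and C3 is the end of the chain, bonded to nothing but N7. A triple bond joins those two atoms.

And on the right? The same ring and the same nitro group in the same position, and now a cyano group on C1. C3 is the atom bonded to the ring, N7 stands at the end of the chain, and neither of them bears a formal charge any more.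

Which bonds change, then? Compare the labels and you can read it off. C1-C3 forms. C1-N7 breaks. One molecule goes in and one comes out, with no partner anywhere in the drawing. The triple bond is drawn on both sides, and the two atoms it joins stay joined from left to right. What you are looking at is a group turning round on its ring carbon.

What sits at the reacting atoms? C1 has two ring neighbours, and each of these is a plain ring carbon bearing a hydrogen, with no substituent beside the reacting group on either side. The nitro group stands on the ring carbon opposite C1, three ring bonds away whichever way round the ring you count. C3 and N7 carry no group of their own: each is bonded only to the other and, on one side of the arrow or the other, to C1.

Counted from the minimum at the reactant end of the path, the energies are electronic, at B3LYP-D3(BJ)/def2-SVP in the gas phase; how far a bond has come is measured by the share made of its change in Wiberg bond order from end to end of the path. 42.6 kcal/mol up to the saddle point, -18.7 kcal/mol from end to end of the path. The saddle point in numbers: C1-C3 1.65 Å (bond order 0.67) and C1-N7 1.76 Å (bond order 0.47). At the saddle point the two forming and breaking bonds have come 59% of their way on the mean; its class, 195 steps computed alike, has a median of 61%, with eight of ten from 53% to 62%: this step lies inside that span. Three classes, computed alike and ordered by their median reaction energies, each with that median and, behind it, the median of how far the bonds have come at its saddle points: 65 steps of the kind a loss of carbon dioxide from a dioxazolone to an isocyanate (the Lossen type): -46.0 kcal/mol, 45%; this step's own class, 195 steps: -19.3 kcal/mol, 61%; 73 steps of the kind a 1,5-shift of an acyl group between the two oxygens of an enol ester of a 1,3-dicarbonyl compound: +0.3 kcal/mol, 50%. On a next step of this step's class allow for 8 points to either side of the class's median: eight of ten or more of its steps lie within that.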